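Looking at this step, `CCC/[C:5](C)=[S+:4]/[O-:1].COC(=O)C[C:2]#[CH:9]>>CCC[C@:5]1(C)[S:4][O:1][CH:9]=[C:2]1CC(=O)OC`, how high is the barrier, and what does the transition state look like?

The forecaster reasoned that the methylene between the ester group and the triple bond would keep the two from conjugating. It expected an ordinary alkyl-substituted terminal alkyne, and it thought that such an alkyne would react sluggishly.

Before we go further, let us take the drawing atom by atom. As drawn, from left to right, this step is a 1,3-dipolar cycloaddition of a sulfine (a thiocarbonyl oxide) to an alkyne. Partner A is `CCC/[C:5](C)=[S+:4]/[O-:1]`, which bears O1, S4 and C5, and partner B is `[CH:9]#[C:2]CC(=O)OC`, which bears C2 and C9. On the left, C5 is double-bonded to S4, and S4 bears O1, with a positive charge on the sulfur and a negative charge on the oxygen. C5 bears a methyl group and a propyl group. C2 bears the methylene that leads to the ester group, and C9 is the terminal carbon with its hydrogen. Two new bonds must form, C5-C2 and O1-C9. C5-S4 drops to a single bond, and C2-C9 goes from a triple bond to a double bond. On the right, C5, S4, O1, C9 and C2 make a ring of five atoms.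

Now back to the forecaster. The forecaster thought that the two alkyl groups on C5 would raise the energy of the dipole and would also get in the way of the approach at that carbon. The forecaster argued that an alkyne would cost more bending energy than an alkene. The forecaster judged that these costs should all go into the barrier.

The same features should also shape the geometry. The forecaster reasoned that the substituents on C5 and C2 would keep those two carbons apart. It reasoned that the small oxygen could come closer to the open terminal carbon C9. The forecaster expected C5-C2 to be the longer and less developed of the two forming bonds. The forecaster concluded that the transition state would be central, near neither end of the path.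

Let us take the calculation in turn: geometry, then bonding, then energies. The optimised structure has C5-C2 at 2.33 Å at the transition state. The forecast of 2.30 Å for C5-C2 is 0.03 Å shorter than the calculated value and counts as a hit. At the oxygen end, the saddle point shows O1-C9 at 2.04 Å, and the forecast of 2.10 Å for O1-C9 is 0.06 Å longer than the calculated value and counts as a hit. The path closes the ring with C5-C2 at 1.53 Å at the product end of the path and O1-C9 at 1.35 Å.

Next come bond orders and charges: by bond order is meant the Wiberg bond order in the IAO basis, by charge the IAO charge, at B3LYP-D3(BJ)/def2-SVP. The bond order of C5-C2 at the transition state, 0.31, and that of O1-C9, 0.35, are about the same. The bonds that the two molecules bring along stand at C5-S4 with a bond order of 1.31 at the transition state, C2-C9 with a bond order of 2.46 and S4-O1 with a bond order of 1.12. Measured against the whole path, C5-C2 has made 32% of its change in bond order, and O1-C9 has made 31% of its change in bond order. On average the two forming bonds stand at 32% of their change in bond order, with a synchronicity of 1.00 at the transition state. At the transition state, C5-C2 and O1-C9 are about equally far along. The path has a single stage. Now for the overall look of the saddle point: the blind forecast that the transition state would be central does not hold: the saddle point is early.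

Look next at the atoms that meet at the oxygen end. The start of the path has a charge of -0.82 e on O1 at the reactant end of the path and a charge of -0.21 e on C9. The saddle point has a charge of -0.69 e on O1 at the transition state and a charge of -0.11 e on C9. Counting each molecule as a unit, the calculation assigns a net charge of 0.00 e on partner A at the transition state and a net charge of 0.00 e on partner B at the transition state.

The frontier orbitals come next. Partner A has the HOMO of partner A at -6.3 eV at B3LYP-D3(BJ)/def2-SVP and the LUMO of partner A at -1.7 eV at B3LYP-D3(BJ)/def2-SVP. Partner B has the HOMO of partner B at -7.5 eV at B3LYP-D3(BJ)/def2-SVP and the LUMO of partner B at 0.1 eV at B3LYP-D3(BJ)/def2-SVP. The gap from the HOMO of partner A to the LUMO of partner B at B3LYP-D3(BJ)/def2-SVP, 6.4 eV, is larger than the gap from the HOMO of partner B to the LUMO of partner A at B3LYP-D3(BJ)/def2-SVP, 5.8 eV.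

That brings us to the energies, and here energies are given in electronic energy at ωB97M-V/def2-TZVP//B3LYP-D3(BJ)/def2-SVP in the gas phase, unless something else is named, and a barrier is counted from the separated molecules. Across the whole step, the calculation gives a -49.8 kcal/mol reaction energy in electronic energy between the separate, relaxed molecules of the two sides at ωB97M-V/def2-TZVP//B3LYP-D3(BJ)/def2-SVP in the gas phase. To see what the climb is made of, split it between the partners. The electronic distortion energy of partner B at B3LYP-D3(BJ)/def2-SVP in the gas phase, 13.5 kcal/mol, is smaller than that of partner A, 16.9 kcal/mol. The 16.9 kcal/mol of electronic energy to distort partner A, the 13.5 kcal/mol of electronic energy to distort partner B and the electronic interaction energy of -15.8 kcal/mol between them add up to the barrier of 14.6 kcal/mol in electronic energy above the separated molecules at B3LYP-D3(BJ)/def2-SVP in the gas phase. For your question on the height of the barrier, the calculation arrives at a barrier in electronic energy above the separated molecules at ωB97M-V/def2-TZVP//B3LYP-D3(BJ)/def2-SVP in the gas phase that comes to 25.5 kcal/mol. The blind forecast of 23.0 kcal/mol for the barrier in electronic energy above the separated molecules at ωB97M-V/def2-TZVP//B3LYP-D3(BJ)/def2-SVP in the gas phase lies 2.5 kcal/mol under the calculated value.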